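How does this step run, and how high is its barrier: `C[CH:9](N)/[N:1]=[CH:7]\[CH:4](C)C>>C[C:9](N)=[N+:1]=[CH-:7].C[CH2:4]C`?

Good question, so let us begin with what sits on the reacting atoms. C9 carries a methyl group, an amino group and H9, and it is bonded to N1. N1 is double-bonded to C7. C7 carries one hydrogen and C4, and C4 is the central carbon of an isopropyl group. The arrow asks for four changes. H9 moves from C9 to C4, so C9-H9 breaks and C4-H9 forms. C4-C7 breaks. C9-N1 rises to a double bond. On the right, C4 stands in propane, and the other product has a formal positive charge on N1 and a formal negative charge on C7.

A blind forecaster reasoned that a carbon-carbon bond and a carbon-hydrogen bond would be traded for one carbon-hydrogen bond plus a high-energy dipole. It concluded that the reaction would be strongly endothermic and that the transition state would be late. The forecaster expected C4-C7 to stretch first because C7 could begin to build anionic character before the hydrogen transfer reached its midpoint. It reasoned that C9-H9 and C4-H9 would then change in a second, steeper phase. It concluded that the path would run in two stages through a single transition state. The forecaster reasoned that no strong delocalization would assist the step, and it guessed a barrier from that.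

Now for the calculation. Unless something else is named, an energy here is an electronic energy at B3LYP-D3(BJ)/def2-SVP in the gas phase, and a barrier is counted from the minimum at the reactant end of the path. Bond orders are Wiberg bond orders in the IAO basis.

Watch the three bonds C4-H9, C4-C7 and C9-H9: at 23% of the stretch of the path in which the bonds change the electronic energy at B3LYP-D3(BJ)/def2-SVP in the gas phase is 54.7 kcal/mol above the minimum at the reactant end of the path, with C4-H9 at 1.89 Å (bond order 0.04), C4-C7 at 2.06 Å (0.77), C9-H9 at 1.07 Å (0.88).

Where does the transition state lie? The transition state lies at 74% of the stretch of the path in which the bonds change. The blind forecast that the transition state would be late does not hold: judged by how far the bond changes have come, the transition state is central.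

Do C4-C7 and C9-H9 change together or one after the other? The forecast that C4-C7 would change before C9-H9 along the path has the numbers leaning in its favor: they put C4-C7 ahead, though not by enough on every measure for a firm call. At the saddle point itself, C4-C7 is further along than C9-H9 at the transition state. The blind forecast that the path would run in two stages does not hold: along the path the bonds change in one stage.

How high is that saddle point? The climb comes out as an 85.3 kcal/mol barrier in electronic energy above the minimum at the reactant end of the path at B3LYP-D3(BJ)/def2-SVP in the gas phase, beside a 94.5 kcal/mol barrier in electronic energy above the minimum at the reactant end of the path at ωB97M-V/def2-TZVP//B3LYP-D3(BJ)/def2-SVP in the gas phase. On the height of the climb, the blind forecast of 68.0 kcal/mol for the barrier in electronic energy above the minimum at the reactant end of the path at B3LYP-D3(BJ)/def2-SVP in the gas phase lies 17.3 kcal/mol under the calculated value.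

Return to C4-H9, C4-C7 and C9-H9: at 76% of the stretch of the path in which the bonds change the electronic energy at B3LYP-D3(BJ)/def2-SVP in the gas phase is 85.1 kcal/mol above the minimum at the reactant end of the path, with C4-H9 at 1.41 Å (bond order 0.48), C4-C7 at 2.54 Å (0.27), C9-H9 at 1.34 Å (0.46). The point at 76% of that stretch is not the path's end: its energy stands 45.4 kcal/mol above the minimum at the product end of the path. The step as drawn has a 39.7 kcal/mol reaction energy in electronic energy between the minima at the two ends of the path at B3LYP-D3(BJ)/def2-SVP in the gas phase.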